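I start with what is drawn: `C/[CH:5]=[N+:8](/C)[O-:6].CO/[CH:7]=[CH:3]/C>>CO[C@H:7]1[C@H:5](C)[N:8](C)[O:6][C@@H:3]1C`. C5 carries a methyl group and sits next to N8. N8 carries a second methyl group and O6. On the other partner, C7 carries a methoxy group and C3 carries a methyl group.

The step drawn here, read from left to right, is a 1,3-dipolar cycloaddition of a nitrone to an alkene.

Two bonds form, C5-C7 and O6-C3. C5-N8 drops to a single bond, and C7-C3 drops to a single bond. The product ring has five atoms: C7, C5, N8, O6 and C3.

What height should I look for? The forecaster reasoned that the methoxy group would make the alkene the electron-rich partner. It expected the main interaction to run from the alkene's filled orbital to the nitrone's empty orbital. It expected the largest coefficients at C3 and C5, which would pair C5 with C3. The drawn bonds join C5 to C7 and O6 to C3. The forecaster reasoned that this mismatch would raise the barrier. The methyl group on C3 should add some cost next to the incoming oxygen. It expected a barrier somewhat above the norm for nitrone additions to simple alkenes.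

And the energy of the step? The forecaster reasoned that trading two pi bonds for two sigma bonds would make the reaction energy markedly negative. It expected the substituents on the new ring to reduce that somewhat.

Now I need numbers. What follows is electronic energy at ωB97M-V/def2-TZVP on geometries from B3LYP-D3(BJ)/def2-SVP in the gas phase, with each barrier counted from the separated molecules, wherever nothing else is named.

The transition state is exo, with the reacting atoms in a ring of five. Endo and exo go by the alkene's methyl group here, and not by its ether group. The calculation gives a barrier that comes to 18.7 kcal/mol in electronic energy above the separated molecules at ωB97M-V/def2-TZVP//B3LYP-D3(BJ)/def2-SVP in the gas phase.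

The blind forecast of 17.0 kcal/mol for the barrier in electronic energy above the separated molecules at ωB97M-V/def2-TZVP//B3LYP-D3(BJ)/def2-SVP in the gas phase was 1.7 kcal/mol too low, which counts as a hit.

I keep the geometries and change the level. The barrier in electronic energy above the separated molecules in the gas phase, always with the saddle point and the minima on both sides as optimised at B3LYP-D3(BJ)/def2-SVP, comes to 13.4 kcal/mol at B3LYP-D3(BJ)/def2-SVP, 19.2 kcal/mol at B3LYP-D3(BJ)/def2-TZVP, 20.2 kcal/mol at M06-2X/def2-TZVP and 18.7 kcal/mol at ωB97M-V/def2-TZVP.

Next I compare with the level that made the geometries. I start with the same functional. From B3LYP-D3(BJ)/def2-SVP to B3LYP-D3(BJ)/def2-TZVP//B3LYP-D3(BJ)/def2-SVP the barrier, counted from the separated molecules, rises by 5.8 kcal/mol; both barriers are in electronic energy in the gas phase.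

Now the other functional. From B3LYP-D3(BJ)/def2-SVP to M06-2X/def2-TZVP//B3LYP-D3(BJ)/def2-SVP the barrier, counted from the separated molecules, rises by 6.8 kcal/mol; both barriers are in electronic energy in the gas phase.

Where does the step lead? The path ends with a -26.9 kcal/mol reaction energy in electronic energy between the minima at the two ends of the path at ωB97M-V/def2-TZVP//B3LYP-D3(BJ)/def2-SVP in the gas phase.

It also carries a -20.4 kcal/mol reaction energy in electronic energy between the minima at the two ends of the path at B3LYP-D3(BJ)/def2-SVP in the gas phase.

The two sides show a -31.2 kcal/mol reaction energy in electronic energy between the separate, relaxed molecules of the two sides at ωB97M-V/def2-TZVP//B3LYP-D3(BJ)/def2-SVP in the gas phase.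

The blind forecast of -28.0 kcal/mol for the reaction energy in electronic energy between the separate, relaxed molecules of the two sides at ωB97M-V/def2-TZVP//B3LYP-D3(BJ)/def2-SVP in the gas phase was 3.2 kcal/mol too high.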